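Take nothing on trust, and start at the reactant end of the path, with the structures themselves. The step as drawn is `O=[S:10]1(=O)[CH2:9][CH:7]=[CH:2][CH:4]=[C:6](C2CCCC2)[CH2:5]1>>O=[S:10]=O.C1CCC([C:6](/[CH:4]=[CH:2]\[CH:7]=[CH2:9])=[CH2:5])C1`. The step drawn here, read from left to right, is a cheletropic loss of sulfur dioxide from a 2,7-dihydrothiepine 1,1-dioxide to a hexa-1,3,5-triene whose middle double bond is cis along the chain.

Check the drawing atom by atom. The ring of the reactant has seven members, one sulfur and six carbons. S10 carries two oxygens, each drawn with a double bond, and it is tied to the carbon chain at two places, C9 and C5. Both of these are methylene carbons. C7 and C2 share a double bond, C4 and C6 share another, and C6 also carries the cyclopentyl group, which is drawn alike on both sides of the arrow.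

What has to change can be read off the two sides. Two bonds break, C9-S10 and C5-S10, and S10 leaves the carbon chain with both its oxygens. The six carbons stay joined in an open chain. C9-C7, C2-C4 and C6-C5 each rise to a double bond, while C7-C2 and C4-C6 each drop to a single bond. That chain carries three carbon-carbon double bonds where the ring had two.

A drawing gives the two ends of the path; distances and costs have to come from the calculation. Its terms are these: what follows is electronic energy at B3LYP-D3(BJ)/def2-SVP in the gas phase wherever nothing else is named, with each barrier counted from the minimum at the reactant end of the path. Bond orders are Wiberg bond orders in the IAO basis.

So look hard at S10 and its two bonds. How long are C9-S10 and C5-S10 at a point on the climb, and what has that point cost? 23% into the stretch of the path in which the bonds change, the electronic energy at B3LYP-D3(BJ)/def2-SVP in the gas phase stands at 13.2 kcal/mol above the minimum at the reactant end of the path; C9-S10 is 2.19 Å long (bond order 0.50), C5-S10 is 1.92 Å long (0.66).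

Where does the transition state lie? The transition state lies at 53% of the stretch of the path in which the bonds change. How high is that saddle point? The calculation finds a 20.6 kcal/mol barrier in electronic energy above the minimum at the reactant end of the path at B3LYP-D3(BJ)/def2-SVP in the gas phase. Beside it stands a 37.7 kcal/mol barrier in electronic energy above the minimum at the reactant end of the path at ωB97M-V/def2-TZVP//B3LYP-D3(BJ)/def2-SVP in the gas phase. Is that saddle point early or late? Judged by how far the bond changes have come at the transition state, 64% on average (under 40% early, over 60% late), the transition state is late; the per cent of the stretch says where it lies on the way, which is another measure. The path runs in one stage.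

And what remains of C9-S10 and C5-S10 on the far side of the saddle point? 75% into the stretch of the path in which the bonds change, the electronic energy at B3LYP-D3(BJ)/def2-SVP in the gas phase stands at 18.3 kcal/mol above the minimum at the reactant end of the path; C9-S10 is 2.73 Å long (bond order 0.08), C5-S10 is 2.45 Å long (0.19). The point at 75% of that stretch is not the path's end: its energy stands 5.3 kcal/mol above the minimum at the product end of the path. For the whole step the calculation gives a 13.0 kcal/mol reaction energy in electronic energy between the minima at the two ends of the path at B3LYP-D3(BJ)/def2-SVP in the gas phase. This step's reaction energy is better taken from ωB97M-V/def2-TZVP, which on the same geometries gives +24.3 kcal/mol.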